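`C[C:3]#[N+:2][CH-:1][C:9](C(F)F)=[CH2:7]`

A methyl group sits on C3 and a difluoromethyl group on C9 in the step as drawn: `C[C:3]#[N+:2][CH-:1][C:9](C(F)F)=[CH2:7]>>C[C:3]1=[N:2][CH:1]=[C:9](C(F)F)[CH2:7]1`. The step drawn here, read from left to right, is a 1,5-electrocyclisation of a C-vinyl nitrile ylide. The reactant is an open chain. C3 is triple-bonded to N2, which bears a formal positive charge; N2 is singly bonded to C1, a carbon with one hydrogen and a formal negative charge. C1 is joined to C9, and C9 holds a double bond to C7, a methylene end. The product is a neutral five-membered ring with one nitrogen in it. The new bond is C3-C7, which closes that ring and places C7 as a ring methylene between C3 and C9. No bond is gone outright. C3-N2 drops to a double bond, C9-C7 drops to a single bond, and C1-C9 rises to a double bond. By reaction energy is meant the difference between the reactant and the product, each at its lowest located minimum; the geometries come from B3LYP-D3(BJ)/def2-SVP and stay the same at both levels; the comparison is of electronic energies in the gas phase. The reaction energy of this step is -42.4 kcal/mol at B3LYP-D3(BJ)/def2-SVP, -42.2 kcal/mol at B3LYP-D3(BJ)/def2-TZVP: the reaction energy shifts by +0.2 kcal/mol. In this class, with 99 steps counted, the median shift is +1.2 kcal/mol, with eight of ten between +0.6 kcal/mol and +1.9 kcal/mol; this step, one of those counted, lies under that span. On a further step of the class, its reaction energy at B3LYP-D3(BJ)/def2-SVP plus 1.2 kcal/mol stands for the one at B3LYP-D3(BJ)/def2-TZVP, with a margin of 0.7 kcal/mol, as far as that span reaches from the median; what the margin covers is the shift's spread among the counted steps, not the error of either level. Applied to this step, the rule turns -42.4 kcal/mol into -41.2 kcal/mol (plus 1.2 kcal/mol); the value computed at B3LYP-D3(BJ)/def2-TZVP is -42.2 kcal/mol, a gap of 1.0 kcal/mol, outside the margin. With the geometries unchanged, a better level, ωB97M-V/def2-TZVP, gives this step a reaction energy of -52.2 kcal/mol.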